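`C[C:2]#[N+:9][S-:7].C[C:8](C)=[CH:4]C=O>>C[C:2]1=[N:9][S:7][C:8](C)(C)[C@H:4]1C=O`

`C[C:2]#[N+:9][S-:7].C[C:8](C)=[CH:4]c1ccoc1>>C[C:2]1=[N:9][S:7][C:8](C)(C)[C@H:4]1c1ccoc1`

Read from left to right, both reactions drawn here are of one class: each is a 1,3-dipolar cycloaddition of a nitrile sulfide to an alkene.

The formyl member and the 3-furyl member share one dipole and one alkene skeleton. The dipole is the nitrile sulfide, a chain of three atoms, C2, N9 and S7, with a methyl group on C2, a triple bond C2-N9 and, as drawn, a positive charge on N9 and a negative charge on S7. In each alkene, C8 carries two methyl groups and C4 carries one hydrogen and the group that varies. In both reactions two bonds form: C2-C4 and S7-C8. C2-N9 is triple in the dipole and double in the product; C4-C8 is double in the alkene and single in the product. The one change lies on C4, an atom that gains a bond. In the formyl member that group is a carbon with its own hydrogen and a double bond to oxygen. In the 3-furyl member it is a five-membered ring of four carbons and one oxygen, joined to C4 through a ring carbon that has no bond to the oxygen. Each product is a five-membered ring of C2, N9, S7, C8 and C4, with the varied group on C4 outside the ring.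

Every barrier below is an electronic energy in the gas phase; the energies at both levels rest on the geometries optimised at B3LYP-D3(BJ)/def2-SVP; either member's barrier starts from the separated molecules; two barriers that lie 1.0 kcal/mol or less apart count as too close to call.

At B3LYP/def2-SVP one finds a barrier of 12.6 kcal/mol for the formyl member and of 17.7 kcal/mol for the 3-furyl member: the two lie 5.1 kcal/mol apart, and the formyl member has the lower barrier.

The formyl member's barrier stands at 2.8 kcal/mol and the 3-furyl member's at 6.6 kcal/mol at B3LYP-D3(BJ)/def2-SVP: the two lie 3.8 kcal/mol apart, and the formyl member has the lower barrier.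

Between B3LYP/def2-SVP and B3LYP-D3(BJ)/def2-SVP the two barriers move by -9.8 kcal/mol (the formyl member) and -11.1 kcal/mol (the 3-furyl member); the gap, the 3-furyl member's barrier less the formyl member's, goes from +5.1 kcal/mol to +3.8 kcal/mol: a move of 1.3 kcal/mol.

Among 522 counted pairs that 364 reactions of the class form, the median size of a barrier's move is 9.3 kcal/mol, that of a gap's move 0.6 kcal/mol; 1.8 kcal/mol or less is the move of eight gaps in ten; where the gap is called at B3LYP/def2-SVP, in 317 pairs, the order holds at B3LYP-D3(BJ)/def2-SVP in 227, turns in 8 and is too close to call in 82; this pair is among those counted.

As for a further pair of this class, the gap at B3LYP-D3(BJ)/def2-SVP is usually found within 1.8 kcal/mol of the gap at B3LYP/def2-SVP; against a gap's 0.6 kcal/mol, a barrier's own median move is 9.3 kcal/mol: twice as much or more; what is counted is what the change of level does to a pair's gap, not the error of either level.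

The gap of this pair moves by 1.3 kcal/mol, which lies within the 1.8 kcal/mol that covers eight cases of ten; the pair's order holds: the formyl member has the lower barrier at B3LYP/def2-SVP and at B3LYP-D3(BJ)/def2-SVP.

How often such an estimate holds was counted on some computed cases of the class; for further cases it may hold less often.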